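The bonds to make and break carry their labels in `C[S@@:1](=[O:5])[C@:2](C)(CCCC#N)[CH3:6]>>C[S:1][OH:5].C[C:2](CCCC#N)=[CH2:6]`. The step drawn here, read from left to right, is a sulfoxide syn elimination. One bond forms, H6-O5, and two break, H6-C6 and C2-S1: H6 passes from C6 to O5. C6-C2 rises to a double bond, and the sulfur-oxygen bond is drawn double on the left and single on the right. The reactant is a sulfoxide: S1 bears a methyl group, O5 and C2, and the drawing marks a fixed configuration at sulfur. C2 bears four groups: S1, the methyl carbon C6, a second methyl group, and a chain of three methylene groups ending in a cyano group. H6 is one of the three hydrogens on C6. One product is a sulfenic acid, with a methyl group and O5 on S1 and the former H6 on O5. The other is an alkene: C6 is a terminal methylene, double-bonded to C2, which bears the methyl group and the chain. One level serves throughout, B3LYP-D3(BJ)/def2-SVP, and the energies are electronic; the structures are the gas-phase ones throughout, and a solvent model is laid on them in single-point calculations; as its zero a barrier has the reactant at its lowest located minimum. This step has a barrier of 24.4 kcal/mol in a conductor-like polarizable continuum model of acetonitrile and one of 23.7 kcal/mol in the SMD (solvation model based on density) continuum model of acetonitrile: the change of model shifts the barrier by -0.7 kcal/mol. Taking the 96 counted steps of the class together, this change of model moves the barrier by -0.8 kcal/mol in the median; -1.0 kcal/mol to -0.4 kcal/mol covers eight of ten steps; this step belongs to those counted and lies within that span. Should a further step of the class come up, the barrier in the conductor-like model of acetonitrile less 0.8 kcal/mol serves as the estimate of the one in the SMD model of acetonitrile; that estimate has a margin of 0.4 kcal/mol, the farthest that the span runs from its median; what the margin covers is the shift's spread among the counted steps, not a model's error. Taking this step as the case, 24.4 kcal/mol less 0.8 kcal/mol is 23.6 kcal/mol, beside 23.7 kcal/mol computed in the SMD model of acetonitrile; the gap, 0.1 kcal/mol, lies inside the margin; with nothing taken off the gap would be 0.7 kcal/mol. On the same geometries the more reliable ωB97M-V/def2-TZVP puts this step's gas-phase barrier 11.5 kcal/mol higher than B3LYP-D3(BJ)/def2-SVP does.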